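Which bonds have to be made and broken in `[CH:2]#[N+:7][O-:1].CCN(C)[C:5]#[N:3]>>CCN(C)[c:5]1[o:1][n:7][cH:2][n:3]1`? The new bonds are C2-N3 and O1-C5, and no drawn bond breaks. As drawn, from left to right, this step is a 1,3-dipolar cycloaddition of a nitrile oxide to a nitrile.

What are the two molecules on the left? The nitrile oxide `[CH:2]#[N+:7][O-:1]` has one hydrogen on C2 and a triple bond from C2 to N7. N7 carries a formal positive charge and is bonded to O1, which carries a formal negative charge. The nitrile `CCN(C)[C:5]#[N:3]` has its cyano group, C5 triple-bonded to N3, on an amine nitrogen that bears a methyl and an ethyl group.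

What stands on the right? The product `CCN(C)[c:5]1[n:3][cH:2][n:7][o:1]1` is one uncharged molecule with a five-membered ring, running O1, N7, C2, N3, C5 and back to O1.

What has become of the two triple bonds? C2-N7 is drawn double in the ring, and N3-C5 is drawn double as well.

The energies are electronic, in the gas phase; by reaction energy is meant the difference between the separate, relaxed molecules of the two sides; only the level of the energy changes: the geometries are those of B3LYP-D3(BJ)/def2-SVP. The reaction energy of this step is -61.0 kcal/mol at B3LYP/def2-SVP, -64.7 kcal/mol at B3LYP-D3(BJ)/def2-SVP, a shift of -3.7 kcal/mol. For this class (66 counted steps), the median shift is -4.4 kcal/mol and eight of ten fall between -5.0 kcal/mol and -3.7 kcal/mol; among those counted, this step lies at the upper end of that span. Given a further step of the class, the reaction energy at B3LYP-D3(BJ)/def2-SVP is estimated as the one at B3LYP/def2-SVP less 4.4 kcal/mol, give or take 0.7 kcal/mol, as far as that span reaches from the median; what the margin covers is the shift's spread among the counted steps, not the error of either level. Worked on this step, -61.0 kcal/mol less 4.4 kcal/mol makes -65.4 kcal/mol; the value computed at B3LYP-D3(BJ)/def2-SVP is -64.7 kcal/mol, 0.7 kcal/mol away, inside the margin.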